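In `CO[C:1]([O:6][CH2:8][CH:9]=[CH2:4])=[CH2:3]>>CO[C:1](=[O:6])[CH2:3][CH2:4][CH:9]=[CH2:8]`, the bond to be made is C3-C4 and the bond to be broken is O6-C8. As drawn, from left to right, this step is a Claisen-type [3,3]-sigmatropic rearrangement of an allyl vinyl or allyl aryl ether, sulfide or amine. The reactant `[CH2:4]=[CH:9][CH2:8][O:6][C:1](=[CH2:3])OC` is an open chain with no ring, and C1 is its central carbon. C1 bears three partners: the methylene end C3, joined to it by a double bond; a methoxy group; and O6, joined to it by a single bond. O6 links C1 to C8, the methylene carbon of an allyl group. C8 is bonded to C9, which bears one hydrogen, and C9 is joined by a double bond to the methylene end C4. The drawn molecule therefore holds two carbon-carbon double bonds, C3-C1 and C9-C4, with O6 and C8 in the chain between them. The carbons C3, C4 and C8 each bear two hydrogens, and the methoxy group on C1 is the one substituent at the reacting atoms. Its bonds stand outside the change. C3-C4 forms between the two methylene ends, and O6-C8 breaks. In the same step C1-O6 rises to a double bond, C3-C1 drops to a single bond, C8-C9 rises to a double bond and C9-C4 drops to a single bond. At the saddle point the reacting atoms C1, C3, C4, C9, C8 and O6 form a ring of six atoms in a chair shape. The product `[CH2:8]=[CH:9][CH2:4][CH2:3][C:1](=[O:6])OC` is a methyl ester: C1 is now a carbonyl carbon, and the new C3-C4 link carries a chain that ends in the methylene carbon C8. Electronic energies in the gas phase, barriers from the reactant at its lowest located minimum; both levels on geometries from B3LYP-D3(BJ)/def2-SVP. At B3LYP/def2-SVP this step's barrier is 22.1 kcal/mol, at B3LYP-D3(BJ)/def2-SVP 20.0 kcal/mol: a move by -2.1 kcal/mol. For that change the class's median is -3.3 kcal/mol over 2,091 steps computed alike; eight of ten lie between -5.2 kcal/mol and -1.6 kcal/mol; this step lies inside that span. A next step of this class computed alike: its barrier at B3LYP/def2-SVP plus the class's median, give or take 1.9 kcal/mol, is what to expect at B3LYP-D3(BJ)/def2-SVP: it held in eight of ten or more of these steps. On this step itself 22.1 kcal/mol with the median added gives 18.8 kcal/mol, 1.2 kcal/mol from the 20.0 kcal/mol at B3LYP-D3(BJ)/def2-SVP: within that allowance.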